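What the forecaster has on the board is the drawing, `C[O:8][C@@:7](C)(N)[CH2:3][NH2:9]>>C[O:8][CH2:3][C:7](C)(N)[NH2:9]`, with the level and the medium named. It is told which bonds change, and it sees no energy, no length and no charge from the calculation.

Let us read the drawing together. C7 carries the methoxy oxygen O8, a methyl group, an amino group and the methylene carbon C3. C3 in turn carries the amino nitrogen N9. Across the arrow C7-O8 breaks and C3-N9 breaks, while C7-N9 forms and C3-O8 forms. The methoxy group and the amino group thus trade places between two neighbouring carbons, and C7 ends up with two amino groups and a methyl group.

The forecaster reasoned that the two groups trade places in one event. The forecaster pictured C7, O8, C3 and N9 as a four-membered cyclic array. It argued that four bonds reorganising at once should be very costly for a neutral closed-shell molecule. Some relief might come from C7, which should tolerate partial positive character as the oxygen departs. The forecaster expected the amino group on C7 to help with that, and it thought that C3 would offer no electronic help. The forecaster concluded that these groups would soften the cost only a little.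

The forecaster reasoned that both breaking bonds should be stretched past a normal single bond and stay short of full separation. The forecaster expected nitrogen to bridge better than oxygen, which should leave C3-N9 somewhat more broken than C7-O8. It judged the two ends of the reaction nearly balanced in energy, and it expected a central transition state.

Now we turn to the calculation, and we begin with the energy. Unless something else is named, an energy here is an electronic energy at ωB97M-V/def2-TZVP on geometries from B3LYP-D3(BJ)/def2-SVP in the gas phase, and a barrier is counted from the minimum at the reactant end of the path. The overall exchange comes to a -0.1 kcal/mol reaction energy in electronic energy between the minima at the two ends of the path at ωB97M-V/def2-TZVP//B3LYP-D3(BJ)/def2-SVP in the gas phase. For the climb we write down a barrier of 79.3 kcal/mol in electronic energy above the minimum at the reactant end of the path at ωB97M-V/def2-TZVP//B3LYP-D3(BJ)/def2-SVP in the gas phase. The blind forecast of 62.0 kcal/mol for the barrier in electronic energy above the minimum at the reactant end of the path at ωB97M-V/def2-TZVP//B3LYP-D3(BJ)/def2-SVP in the gas phase lies 17.3 kcal/mol under the calculated value.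

Next we take the geometry, beginning with the carbon-oxygen bond that breaks. The calculation has C7-O8 measuring 1.44 Å at the reactant end of the path and C7-O8 measuring 2.49 Å at the transition state. The forecast of 2.00 Å for C7-O8 is 0.49 Å shorter than the calculated value.

The carbon-nitrogen bond that breaks is the next line on the board. The optimised structures have C3-N9 measuring 1.45 Å at the reactant end of the path and C3-N9 measuring 1.62 Å at the transition state. The forecast of 2.05 Å for C3-N9 is 0.43 Å longer than the calculated value.

We add the two new bonds to the sketch. The saddle point has C7-N9 measuring 1.71 Å and C3-O8 measuring 2.21 Å. Beside them we write C7-N9 measuring 1.46 Å at the product end of the path and C3-O8 measuring 1.41 Å. For the oxygen, caught between its two carbons, C7-O8 at the transition state, 2.49 Å, is longer than C3-O8, 2.21 Å.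

Lengths alone leave us comparing different kinds of bond, so we bring in a common measure. Charges are IAO charges and bond orders are Wiberg bond orders in the IAO basis, at B3LYP-D3(BJ)/def2-SVP. For the pair that breaks, the bond order of C3-N9 at the transition state, 0.73, is larger than that of C7-O8, 0.04. For the pair that forms, the bond order of C7-N9 at the transition state, 0.61, is larger than that of C3-O8, 0.17.

We also look at the two heteroatoms that move. O8 carries -0.42 e on O8 at the reactant end of the path, then -0.75 e on O8 at the transition state. N9 carries -0.55 e on N9 at the reactant end of the path, then -0.43 e on N9 at the transition state.

How does the sequence run along the path? Along the path C7-O8 changes before C7-N9, and along the path C7-O8 changes before C3-N9. Along the path C3-O8 lags behind C7-N9.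

Now we put each bond on a common scale at the saddle point. C7-O8 stands at 96% of its change in bond order at the transition state, and C3-N9 stands at 30% of its change in bond order. The blind forecast that C3-N9 would be more broken than C7-O8 does not hold. C7-N9 stands at 61% of its change in bond order, and C3-O8 stands at 16% of its change in bond order. The four forming and breaking bonds have made 51% of their change in bond order on average. The blind forecast that the transition state would be central holds: the saddle point is central.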